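Let us put both molecules on the board: the diene `CC(=O)O/[CH:9]=[CH:7]\[CH:2]=[CH2:6]` and the alkene `N#C/[CH:5]=[CH:4]/Cl`. All four paths start from this one pair, and they share a great deal. Two new bonds form, and the reacting atoms form a ring of six atoms at the transition state. C2-C7 rises to a double bond. C6-C2, C7-C9 and C4-C5 each drop to a single bond. Now we mark the ends. On the diene, C6 is the methylene end and C9 carries the ester oxygen. On the alkene, C4 carries the chlorine and C5 carries the cyano group.

Here is the fork. On the ortho paths, C6-C4 forms and C9-C5 forms. On the meta paths, C6-C5 forms and C9-C4 forms. Each pairing of atoms then goes by two names, endo and exo, and the four products differ as drawn: endo ortho gives `CC(=O)O[C@H]1C=CC[C@@H](Cl)[C@@H]1C#N`, endo meta gives `CC(=O)O[C@H]1C=CC[C@H](C#N)[C@H]1Cl`, exo meta gives `CC(=O)O[C@@H]1C=CC[C@H](C#N)[C@H]1Cl` and exo ortho gives `CC(=O)O[C@H]1C=CC[C@H](Cl)[C@H]1C#N`.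

That leaves us with four transition states and several open questions. How far has each new bond come in each of them? Does one new bond run ahead of its partner anywhere? Which path has the lowest barrier, and by how much? We read each structure by two measures, the lengths of the new bonds and their progress towards the product; by bond order is meant the Wiberg bond order in the IAO basis, at B3LYP-D3(BJ)/def2-SVP.

We begin with the endo ortho path, where the methylene end meets the chlorine carbon and C9 meets the cyano carbon. The optimised structure has 2.16 Å for C6-C4 and 2.32 Å for C9-C5 at the transition state of the endo ortho path. C6-C4 has covered 42% of the way to its product bond order, and C9-C5 has covered 31% of the way to its product bond order.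

We swap the two alkene carbons and arrive at the endo meta path, where C6 now meets the cyano carbon. The computed structure shows 2.20 Å for C6-C5 and 2.30 Å for C9-C4 at the transition state of the endo meta path. C6-C5 has covered 39% of the way to its product bond order, and C9-C4 has covered 36% of the way to its product bond order.

The exo meta path pairs the same atoms under the other name. Its saddle point has 2.33 Å for C6-C5 and 2.13 Å for C9-C4 at the transition state of the exo meta path. C6-C5 has covered 34% of the way to its product bond order, and C9-C4 has covered 41% of the way to its product bond order.

The exo ortho path brings us back to the ortho pairing of atoms. Here the optimised structure has 1.97 Å for C6-C4 and 2.68 Å for C9-C5 at the transition state of the exo ortho path. C6-C4 has covered 52% of the way to its product bond order, and C9-C5 has covered 22% of the way to its product bond order.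

With the geometries on the board, we turn to the heights, all measured from one common start. For these, the level is ωB97M-V/def2-TZVP//B3LYP-D3(BJ)/def2-SVP in the gas phase and the energies are given in electronic energy, unless something else is named; a barrier is counted from the separated molecules. We line the four paths up: in rising order of the barrier in electronic energy above the separated molecules at ωB97M-V/def2-TZVP//B3LYP-D3(BJ)/def2-SVP in the gas phase: the exo meta path, 19.5 kcal/mol; the endo ortho path, 21.2 kcal/mol; the exo ortho path, 22.3 kcal/mol; the endo meta path, 24.7 kcal/mol. In the calculation, the exo meta path is favoured over the endo ortho path, of the paths computed. As for the size of that gap, the barrier in electronic energy above the separated molecules at ωB97M-V/def2-TZVP//B3LYP-D3(BJ)/def2-SVP in the gas phase of the endo ortho path lies 1.7 kcal/mol above that of the exo meta path. Across all four paths we have a range of 5.2 kcal/mol between the lowest and the highest value of the barrier in electronic energy above the separated molecules at ωB97M-V/def2-TZVP//B3LYP-D3(BJ)/def2-SVP in the gas phase in the series.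

Where do the four transition states stand along their paths? Here the transition state is early in all four paths. And what of the two new bonds on the exo ortho path, the pair with the widest spread of lengths on our board? At the transition state of the exo ortho path, C6-C4 is further along than C9-C5.

One column remains, the four products relative to the starting pair. For the endo ortho product we have a reaction energy on the endo ortho path of -47.3 kcal/mol in electronic energy between the separate, relaxed molecules of the two sides at ωB97M-V/def2-TZVP//B3LYP-D3(BJ)/def2-SVP in the gas phase. Next comes a reaction energy on the endo meta path of -47.6 kcal/mol in electronic energy between the separate, relaxed molecules of the two sides at ωB97M-V/def2-TZVP//B3LYP-D3(BJ)/def2-SVP in the gas phase. Then comes a reaction energy on the exo meta path of -47.8 kcal/mol in electronic energy between the separate, relaxed molecules of the two sides at ωB97M-V/def2-TZVP//B3LYP-D3(BJ)/def2-SVP in the gas phase. We end with a reaction energy on the exo ortho path of -48.4 kcal/mol in electronic energy between the separate, relaxed molecules of the two sides at ωB97M-V/def2-TZVP//B3LYP-D3(BJ)/def2-SVP in the gas phase.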